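`Clc1ccc(-c2cnc[c:1]([N:8]=[N+:3]=[N-:2])[n:9]2)cc1`

Which groups sit at the reacting atoms? C1 of the six-membered ring carries the azide group through N8, with N3 in the middle of the chain and N2 at its free end. N9 is the ring nitrogen next to C1, and its other neighbour in the ring is the carbon that bears the chlorophenyl group. The step as drawn is `Clc1ccc(-c2cnc[c:1]([N:8]=[N+:3]=[N-:2])[n:9]2)cc1>>Clc1ccc(-c2cnc[c:1]3[n:8][n:3][n:2][n:9]23)cc1`. The step drawn here, read from left to right, is an azide-tetrazole ring closure.

What has to change? N9-N2 forms, and a five-membered ring closes through C1, N8, N3, N2 and N9. No bond is drawn to break.

What should that cost? The forecaster pictured the azide bending out of its line until N2 came within bonding distance of N9. It reasoned that this bending and some lost azide delocalization would cost energy until the new ring's stabilization arrived. The forecaster argued that the second ring nitrogen would make N9 a weaker nucleophile and would raise the barrier a little. The chlorophenyl group should twist out of conjugation beside the new ring, which would make the closure less exothermic. The new sigma bond and the new ring should still favour the closed form in electronic energy. The forecaster concluded that the tetrazole would lie a little below the azide, behind a barrier of moderate height.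

How high is the barrier, then? What follows is electronic energy at ωB97M-V/def2-TZVP on geometries from B3LYP-D3(BJ)/def2-SVP in the gas phase, with each barrier counted from the reactant at its lowest located minimum, wherever nothing else is named. The calculation arrives at a barrier of 20.7 kcal/mol at ωB97M-V/def2-TZVP//B3LYP-D3(BJ)/def2-SVP in the gas phase, in electronic energy, above the reactant at its lowest located minimum. The blind forecast of 23.0 kcal/mol for the barrier in electronic energy above the reactant at its lowest located minimum at ωB97M-V/def2-TZVP//B3LYP-D3(BJ)/def2-SVP in the gas phase was 2.3 kcal/mol too high.

From where is it counted? One molecule reacts here, so no separated partners enter. A second starting point is the minimum at the reactant end of the path. From there the calculation has a barrier of 20.7 kcal/mol at ωB97M-V/def2-TZVP//B3LYP-D3(BJ)/def2-SVP in the gas phase, in electronic energy, above the minimum at the reactant end of the path.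

What do other levels give? Level after level on the same structures (the saddle point and the minima on both sides, from B3LYP-D3(BJ)/def2-SVP), the barrier in electronic energy above the reactant at its lowest located minimum in the gas phase reads 21.6 kcal/mol at B3LYP-D3(BJ)/def2-SVP, 21.6 kcal/mol at M06-2X/6-31G(d), 21.8 kcal/mol at PBE0-D3(BJ)/def2-SVP, 21.5 kcal/mol at ωB97X-D/6-311+G(d,p) and 20.7 kcal/mol at ωB97M-V/def2-TZVP. Taking the shifts one at a time, from B3LYP-D3(BJ)/def2-SVP to M06-2X/6-31G(d)//B3LYP-D3(BJ)/def2-SVP the barrier, counted from the reactant at its lowest located minimum, moves by 0.0 kcal/mol: the two values count as about the same; both barriers are in electronic energy in the gas phase. Next, with B3LYP-D3(BJ)/def2-SVP as the reference, PBE0-D3(BJ)/def2-SVP//B3LYP-D3(BJ)/def2-SVP moves the barrier, counted from the reactant at its lowest located minimum, by no more than 0.2 kcal/mol, in electronic energy in the gas phase: the two values count as about the same. Then, with B3LYP-D3(BJ)/def2-SVP as the reference, ωB97X-D/6-311+G(d,p)//B3LYP-D3(BJ)/def2-SVP moves the barrier, counted from the reactant at its lowest located minimum, by no more than 0.1 kcal/mol, in electronic energy in the gas phase: the two values count as about the same.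

Continuum solvent comes last, one medium at a time. Going from the gas phase to a conductor-like polarizable continuum model of toluene at B3LYP-D3(BJ)/def2-SVP, in electronic energy, moves the barrier, counted from the reactant at its lowest located minimum, by 0.5 kcal/mol: the two values count as about the same. Going from the gas phase to the SMD (solvation model based on density) continuum model of toluene at B3LYP-D3(BJ)/def2-SVP, in electronic energy, lowers the barrier, counted from the reactant at its lowest located minimum, by 1.1 kcal/mol. For the other medium, going from the gas phase to a conductor-like polarizable continuum model of acetonitrile at B3LYP-D3(BJ)/def2-SVP, in electronic energy, moves the barrier, counted from the reactant at its lowest located minimum, by 0.9 kcal/mol: the two values count as about the same. Going from the gas phase to the SMD (solvation model based on density) continuum model of acetonitrile at B3LYP-D3(BJ)/def2-SVP, in electronic energy, lowers the barrier, counted from the reactant at its lowest located minimum, by 1.8 kcal/mol.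

Where does the step lead? The path has a reaction energy of -1.6 kcal/mol at ωB97M-V/def2-TZVP//B3LYP-D3(BJ)/def2-SVP in the gas phase, in electronic energy, between the minima at the two ends of the path. The geometry calculation has a reaction energy of 4.4 kcal/mol at B3LYP-D3(BJ)/def2-SVP in the gas phase, in electronic energy, between the minima at the two ends of the path. The two species show a reaction energy of -1.6 kcal/mol at ωB97M-V/def2-TZVP//B3LYP-D3(BJ)/def2-SVP in the gas phase, in electronic energy, between the reactant and the product, each at its lowest located minimum. The blind forecast of -3.0 kcal/mol for the reaction energy in electronic energy between the reactant and the product, each at its lowest located minimum at ωB97M-V/def2-TZVP//B3LYP-D3(BJ)/def2-SVP in the gas phase was 1.4 kcal/mol too low, which counts as a hit.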